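I start with what is drawn. The diene is `F[C:8]([CH:3]=[CH2:2])=[CH2:5]`. Its two ends, C2 and C5, are plain methylene groups. The inner carbons are C3 and C8, and C8 bears the fluorine. The partner is `CN1C(=O)[CH:4]=[CH:6]C1=O`, a ring of five atoms. Its alkene carbons C4 and C6 each sit next to a carbonyl group, and the nitrogen between the two carbonyl groups carries a methyl group.

Now I map the bonds. C2-C4 forms. C5-C6 forms. C3-C8 rises to a double bond. C2-C3 drops to a single bond, C8-C5 drops to a single bond, and C4-C6 drops to a single bond. The reacting atoms make a ring of six atoms at the transition state. I write the whole change as `F[C:8]([CH:3]=[CH2:2])=[CH2:5].CN1C(=O)[CH:4]=[CH:6]C1=O>>CN1C(=O)[C@H:4]2[CH2:2][CH:3]=[C:8](F)[CH2:5][C@H:6]2C1=O`.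

Where is the fork? The bonds are the same on both paths. The paths differ only in the geometry of approach, endo or exo. The endo path ends at `CN1C(=O)[C@H]2CC=C(F)C[C@H]2C1=O`, the exo path at `CN1C(=O)[C@H]2CC(F)=CC[C@H]2C1=O`. These are mirror images, and the hand drawn is arbitrary: each path gives both.

Before any number, I note what a forecaster made of the structures alone. The forecaster reasoned that the two carbonyl groups beside C4 and C6 would find extra attraction to the inner diene carbons in the endo approach. It reasoned that the stacked unsaturated systems would attract each other as well. The forecaster thought the fluorine on C8 should shift the balance only slightly, though its polar bond might trim the endo advantage. The forecaster expected that the endo path would have the lower barrier, by a margin it judged usual for cyclic imides with simple dienes.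

I need a convention for the energies: barriers are counted from the separated molecules; unless something else is named they are given in electronic energy, in the gas phase, at ωB97M-V/def2-TZVP//B3LYP-D3(BJ)/def2-SVP. On the order of the two barriers, the blind forecast that the endo path would have the lower barrier holds: the barrier in electronic energy above the separated molecules at ωB97M-V/def2-TZVP//B3LYP-D3(BJ)/def2-SVP in the gas phase on the exo path, 16.2 kcal/mol, is higher than that on the endo path, 13.4 kcal/mol. I commit to the fork as the calculation has it: the endo path is favoured over the exo path, of the paths computed. For the distance between the two, the barrier in electronic energy above the separated molecules at ωB97M-V/def2-TZVP//B3LYP-D3(BJ)/def2-SVP in the gas phase of the endo path lies 2.8 kcal/mol below that of the exo path. The blind forecast of 2.0 kcal/mol for the gap by which the endo path would lie below the other, both barriers taken in electronic energy above the separated molecules at ωB97M-V/def2-TZVP//B3LYP-D3(BJ)/def2-SVP in the gas phase, came out 0.8 kcal/mol too small, which counts as a hit.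

Next I ask what sets the two transition states apart. One note on terms: bond orders are Wiberg bond orders in the IAO basis, at B3LYP-D3(BJ)/def2-SVP. I take the endo one and look at the two new bonds: at the endo transition state, C5-C6 and C2-C4 are about equally far along. Then the other: C5-C6 and C2-C4 are about equally far along at the exo transition state. As for position along the way, the transition state is early in both paths. Side by side, the two paths are about the same in the mean share of their change in bond order that the two forming bonds have made, the share of its change in bond order that C2-C4 has made, the share of its change in bond order that C5-C6 has made and the synchronicity, all at the transition state.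

What about the product side? In the calculation, the reaction energy in electronic energy between the separate, relaxed molecules of the two sides at ωB97M-V/def2-TZVP//B3LYP-D3(BJ)/def2-SVP in the gas phase on the exo path, -48.1 kcal/mol, is higher than that on the endo path, -50.2 kcal/mol. This gap between enantiomers can only come from the conformers computed.

One check remains, the geometry's own level, where the barrier in electronic energy above the separated molecules at B3LYP-D3(BJ)/def2-SVP in the gas phase on the endo path, 6.6 kcal/mol, is lower than that on the exo path, 9.9 kcal/mol.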